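`C[c:1]1[n:9][n:7][n:6](-c2cccnc2)[n:8]1`

A: Two groups sit on this ring: a methyl group on C1 and a six-membered ring holding one nitrogen on N6, attached through one of its carbons.

B: And the atoms next to those two?

A: C1 has N8 and N9 as ring neighbours, and N6 has N7 and N8. So N8 stands between the two substituted atoms, while N7 and N9 are bonded to each other and carry no group.

B: Write the reaction out.

A: The step as drawn runs `C[c:1]1[n:9][n:7][n:6](-c2cccnc2)[n:8]1>>C[C:1]#[N+:8][N-:6]c1cccnc1.[N:9]#[N:7]`.

B: Count the ring for me.

A: Five atoms: C1, N6, N7, N8 and N9, so one carbon and four nitrogens, a tetrazole.

B: Which atoms leave?

A: N7 and N9 depart as dinitrogen, `[N:9]#[N:7]`. To free that pair, two ring bonds must break: C1-N9 and N6-N7.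

B: What stays behind?

A: An open chain of three atoms, C1, N8 and N6, drawn as `C[C:1]#[N+:8][N-:6]c1cccnc1`. The methyl group remains on C1 and the six-membered ring remains on N6.

B: How is the chain drawn?

A: C1-N8 is a triple bond in the product, N8 bears a positive formal charge and N6 bears a negative one.

B: And the pair that departs?

A: N7-N9 is a ring bond in the reactant and a triple bond in the dinitrogen. The six-membered ring and the methyl group appear unchanged on both sides of the arrow.

B: How high is the saddle point for this loss of dinitrogen?

A: Each number in a solvent rests on single points at the gas-phase geometries, in electronic energy at B3LYP-D3(BJ)/def2-SVP, and is set against the gas phase; the barrier is counted from the minimum at the reactant end of the path; up to 0.5 kcal/mol counts as about the same. The ring opening of `Cc1nnn(-c2cccnc2)n1` has, in the calculation, a barrier of 37.7 kcal/mol in the gas phase.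

B: In acetonitrile the conductor-like model raises the barrier by 0.8 kcal/mol and SMD raises it by 1.6 kcal/mol.

A: In toluene the conductor-like model raises the barrier by 0.5 kcal/mol and SMD raises it by 1.2 kcal/mol: the first counts as about the same as in the gas phase.

B: In the conductor-like model the barrier comes out about the same in acetonitrile and in toluene: 0.3 kcal/mol apart.

A: The charges are IAO charges.

B: The labelled atoms are the five ring atoms C1, N6, N7, N8 and N9 of the reactant, and the bonds that change at them are C1-N9 and N6-N7, which break, and C1-N8 and N7-N9, which end as triple bonds as drawn.

A: At the transition state the labelled atoms bear 0.50 e less charge, signs aside, than at the reactant end of the path.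

B: In every 100 steps computed alike whose labelled atoms bear over 0.10 e less charge, signs aside, at the transition state, acetonitrile in the conductor-like model lowers the barrier in 31, raises it in 34 and leaves it about the same in 35: this step belongs to the 34 with the higher barrier; in SMD acetonitrile raises this step's barrier.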